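`Br[c:8]1o[cH:4][cH:2][cH:9]1.COC(=O)[C:6](Cl)=[CH2:3]`

Let us put the bond changes on the board. C8-C3 forms and C4-C6 forms; those are the two new bonds. Inside the furan ring, C8-C9 drops to a single bond, C2-C4 drops to a single bond, and C9-C2 rises to a double bond. In the other partner, C3-C6 drops to a single bond.

Now the molecules that carry these atoms. The furan is `Br[c:8]1o[cH:4][cH:2][cH:9]1`, with bromine on C8 and the ring oxygen joining C8 and C4. The alkene is `COC(=O)[C:6](Cl)=[CH2:3]`, where C6 bears both the chlorine and the ester group and C3 is the methylene end. The methylene end goes to the carbon that bears bromine, and the carbon that bears chlorine goes to C4. What we draw as the product is `COC(=O)[C@@:6]1(Cl)[C@H:4]2O[C@:8](Br)([CH:9]=[CH:2]2)[CH2:3]1`, a bicycle in which the oxygen bridges C8 and C4. At the saddle point the reacting atoms form a ring of six atoms, and the approach we are discussing is the exo one, with the alkene partner s-cis.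

The saddle point and the minima on both sides were optimised at B3LYP-D3(BJ)/def2-SVP, and each of the other levels is a single point on those geometries. Before we write any energy we fix our convention: what follows is electronic energy at B3LYP-D3(BJ)/def2-SVP in the gas phase wherever nothing else is named, with each barrier counted from the separated molecules.

What does the choice of level do to the height of this one saddle point? Which way does each change of level take the number, and by how much? We go through the shifts, one level after another.

We keep the name and change the basis set: set against B3LYP-D3(BJ)/def2-SVP, B3LYP-D3(BJ)/def2-TZVP//B3LYP-D3(BJ)/def2-SVP raises the barrier, counted from the separated molecules, by 3.9 kcal/mol, both in electronic energy in the gas phase. Next on our board, set against B3LYP-D3(BJ)/def2-SVP, M06-2X/6-31G(d)//B3LYP-D3(BJ)/def2-SVP raises the barrier, counted from the separated molecules, by 1.3 kcal/mol, both in electronic energy in the gas phase. For its partner with the other basis set, set against B3LYP-D3(BJ)/def2-SVP, M06-2X/def2-TZVP//B3LYP-D3(BJ)/def2-SVP raises the barrier, counted from the separated molecules, by 5.1 kcal/mol, both in electronic energy in the gas phase. Then we turn to the fourth name: set against B3LYP-D3(BJ)/def2-SVP, PBE0-D3(BJ)/def2-SVP//B3LYP-D3(BJ)/def2-SVP lowers the barrier, counted from the separated molecules, by 3.1 kcal/mol, both in electronic energy in the gas phase. And for the remaining one, set against B3LYP-D3(BJ)/def2-SVP, ωB97M-V/def2-TZVP//B3LYP-D3(BJ)/def2-SVP raises the barrier, counted from the separated molecules, by 4.5 kcal/mol, both in electronic energy in the gas phase.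

With the shifts written down, how high is the barrier itself at each level? In the same order, on the geometries optimised at B3LYP-D3(BJ)/def2-SVP, the saddle point's and those of the minima on both sides, the barrier in electronic energy above the separated molecules in the gas phase comes to 14.3 kcal/mol at B3LYP-D3(BJ)/def2-SVP, 18.2 kcal/mol at B3LYP-D3(BJ)/def2-TZVP, 15.6 kcal/mol at M06-2X/6-31G(d), 19.4 kcal/mol at M06-2X/def2-TZVP, 11.2 kcal/mol at PBE0-D3(BJ)/def2-SVP and 18.8 kcal/mol at ωB97M-V/def2-TZVP.

That leaves the other side of the step. How does the bicyclic product stand against the two separate reactants? The optimising level yields a reaction energy in electronic energy between the separate, relaxed molecules of the two sides at B3LYP-D3(BJ)/def2-SVP in the gas phase that comes to -13.2 kcal/mol. With the other basis set we write a reaction energy in electronic energy between the separate, relaxed molecules of the two sides at B3LYP-D3(BJ)/def2-TZVP//B3LYP-D3(BJ)/def2-SVP in the gas phase that comes to -8.1 kcal/mol. The third line of this column is a reaction energy in electronic energy between the separate, relaxed molecules of the two sides at M06-2X/6-31G(d)//B3LYP-D3(BJ)/def2-SVP in the gas phase that comes to -18.6 kcal/mol. Beneath it we have a reaction energy in electronic energy between the separate, relaxed molecules of the two sides at M06-2X/def2-TZVP//B3LYP-D3(BJ)/def2-SVP in the gas phase that comes to -12.6 kcal/mol. The fifth entry is a reaction energy in electronic energy between the separate, relaxed molecules of the two sides at PBE0-D3(BJ)/def2-SVP//B3LYP-D3(BJ)/def2-SVP in the gas phase that comes to -21.3 kcal/mol. We close the column with a reaction energy in electronic energy between the separate, relaxed molecules of the two sides at ωB97M-V/def2-TZVP//B3LYP-D3(BJ)/def2-SVP in the gas phase that comes to -17.5 kcal/mol.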